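`CC(C)(C)[N+:5](=[CH2:6])[O-:7].C[C:8]#[CH:1]>>CC(C)(C)[N:5]1[CH2:6][C:8](C)=[CH:1][O:7]1`

`CC(C)(C)[N+:5](=[CH2:6])[O-:7].OC[C:8]#[CH:1]>>CC(C)(C)[N:5]1[CH2:6][C:8](CO)=[CH:1][O:7]1`

As drawn, from left to right, either reaction is a 1,3-dipolar cycloaddition of a nitrone to an alkyne.

A single substituent separates the two reactions: the methyl member has a methyl group on C8 of the alkyne, and the hydroxymethyl member has a hydroxymethyl group on that same atom. The alkyne is propyne in the methyl member and propargyl alcohol in the hydroxymethyl member; in each, C8 is the internal alkyne carbon and C1 is the terminal one, bearing hydrogen. The other partner is the same nitrone in both reactions. Its nitrogen N5 carries a tert-butyl group and a formal positive charge, is double-bonded to the methylene carbon C6, and is single-bonded to O7, which carries a formal negative charge. As drawn, two new bonds form in each reaction: C6-C8 and O7-C1. C6-N5 drops to a single bond, and C8-C1 drops from a triple to a double bond. No bond breaks outright in the drawing. The varied group therefore stands directly on C8, an atom that gains a bond, and it takes no part in the bond changes itself. Each product is a neutral five-membered ring running N5, C6, C8, C1, O7, with the tert-butyl group still on N5, the varied group on C8, and the ring double bond between C8 and C1.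

One set of geometries, from B3LYP-D3(BJ)/def2-SVP, serves both levels; electronic energy and the gas phase apply to every barrier here; either member's barrier starts from the separated molecules; two barriers that lie 1.0 kcal/mol or less apart count as too close to call.

At B3LYP/def2-SVP one finds a barrier of 17.9 kcal/mol for the methyl member and of 14.6 kcal/mol for the hydroxymethyl member: the hydroxymethyl member has the lower barrier, by 3.3 kcal/mol.

The methyl member's barrier stands at 11.3 kcal/mol and the hydroxymethyl member's at 7.7 kcal/mol at B3LYP-D3(BJ)/def2-SVP; between the two lies a gap of 3.6 kcal/mol, the hydroxymethyl member being the lower.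

From B3LYP/def2-SVP to B3LYP-D3(BJ)/def2-SVP the methyl member's barrier moves by -6.6 kcal/mol and the hydroxymethyl member's by -6.9 kcal/mol; with its sign, as the hydroxymethyl member's barrier less the methyl member's, the gap reads -3.3 kcal/mol and then -3.6 kcal/mol: a move of 0.3 kcal/mol.

Taking the counted pairs of the class together, 266 pairs of 274 reactions, by size, the median move is 7.4 kcal/mol for a barrier and 0.6 kcal/mol for a gap, and eight gaps of ten move by 1.1 kcal/mol or less; 181 of the pairs have a gap that is called at B3LYP/def2-SVP: at B3LYP-D3(BJ)/def2-SVP the order is kept in 157 of these, turned round in 2 and too close to call in 22; this pair is one of those counted.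

Turning to a further pair of the class, take the gap at B3LYP/def2-SVP as the estimate of the gap at B3LYP-D3(BJ)/def2-SVP, usually to within 1.1 kcal/mol; a barrier by itself moves by 7.4 kcal/mol in the median, at least twice as far as a gap (0.6 kcal/mol); these numbers are on the change of level alone, not on how true either level is.

For this pair the gap's move is 0.3 kcal/mol: within the 1.1 kcal/mol that covers eight cases of ten; the hydroxymethyl member has the lower barrier at B3LYP/def2-SVP and at B3LYP-D3(BJ)/def2-SVP alike: the order holds.

How often such an estimate holds was counted on some computed cases of the class; for further cases it may hold less often.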